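Two bonds have to be made and none broken in `[N-:1]=[N+:2]=[O:4].CC(C)(C)C[C:8]#[CH:3]>>CC(C)(C)C[c:8]1[o:4][n:2][n:1][cH:3]1`: O4-C8 and N1-C3. The step drawn here, read from left to right, is a 1,3-dipolar cycloaddition of nitrous oxide to an alkyne. Nitrous oxide, `[N-:1]=[N+:2]=[O:4]`, is a chain of three atoms with N2 in the middle, joined as drawn by double bonds to N1 and O4; the formal negative charge stands on N1 and the formal positive charge on N2. The alkyne, `[CH:3]#[C:8]CC(C)(C)C`, has its triple bond between C8 and C3. C3 is the terminal carbon and bears one hydrogen. C8 bears a methylene group, and that methylene is attached to a carbon with three methyl groups. The oxygen end of the chain, O4, bonds to C8, the alkyne carbon with the substituent, and the nitrogen end, N1, bonds to C3, the carbon with the hydrogen. At the saddle point the reacting atoms form a ring of five atoms. The product, `CC(C)(C)C[c:8]1[cH:3][n:1][n:2][o:4]1`, is a five-membered ring of one oxygen, two nitrogens and two carbons, drawn with no formal charges. O4-N2 drops to a single bond. The triple bond C8-C3 drops to a double bond. Every barrier here is an electronic energy at B3LYP-D3(BJ)/def2-SVP; a barrier is counted from the separated molecules; every structure stays as optimised in the gas phase; a solvent model changes the energy alone. This step's barrier stands at 24.3 kcal/mol in a conductor-like polarizable continuum model of acetonitrile and at 23.1 kcal/mol in the SMD (solvation model based on density) continuum model of acetonitrile; that makes a shift of -1.2 kcal/mol. Across the 99 steps counted in this class, this change of model moves the barrier by -1.1 kcal/mol in the median; -1.2 kcal/mol to -0.7 kcal/mol covers eight of ten steps; this step belongs to those counted and lies at the lower edge of that span. As for a further step of this class, the barrier in the SMD model of acetonitrile is estimated as the one in the conductor-like model of acetonitrile less 1.1 kcal/mol; the margin on that is 0.4 kcal/mol, the span's greatest distance from the median; what the margin covers is the shift's spread among the counted steps, not a model's error. On the present step 24.3 kcal/mol less 1.1 kcal/mol comes out at 23.2 kcal/mol; in the SMD model of acetonitrile the calculation finds 23.1 kcal/mol, so that 0.1 kcal/mol lies between the two, inside the margin; had nothing been taken off, 1.2 kcal/mol would lie between the two.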